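Notes on one step, drawn structures first: `C[CH:2]([CH3:9])[C:4](C)(C)[O:3]N>>C[CH:2]([O:3]N)[C:4](C)(C)[CH3:9]`. On the left, C2 bears one hydrogen, an unlabelled methyl group and the methyl carbon C9. Its neighbour C4 bears two methyl groups and O3, and O3 carries an amino group. On the right, O3 is bonded to C2 and C9 is bonded to C4, which now holds three methyl groups. C2 and C4 are bonded to each other on both sides of the arrow. Two bonds form and two break: C4-C9 and C2-O3 form, while C2-C9 and C4-O3 break. The methyl carbon and the oxygen simply swap carbons.

Bookkeeping for later: bond orders are Wiberg bond orders in the IAO basis and charges are IAO charges.

Now the forecaster's picture, worked out from the structures alone. The forecaster reasoned that this double shift should be costly because two sigma bonds must loosen at the same moment. It reasoned that a methyl group has no lone pair or pi system to support a bridged state. The forecaster argued that the oxygen lone pairs could donate into the electron deficiency developing on both carbons. The forecaster expected the oxygen half to be the easier one. The forecaster expected C2-O3 to be further along than C4-C9 in bond order. C2-O3 should be relatively short at the transition state, while C4-C9 should still be long. The barrier would carry the cost of that reluctant methyl bridge.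

On to the saddle point. The reacting atoms there form a ring of four atoms: C2, C9, C4 and O3. The breaking bonds start from a C2-C9 distance of 1.54 Å at the reactant end of the path and a C4-O3 distance of 1.45 Å. The optimised structure has 2.21 Å for C4-C9 and 2.17 Å for C2-O3 and 2.16 Å for C2-C9 and 2.27 Å for C4-O3 at the transition state. The forecast of 2.10 Å for C4-C9 was 0.11 Å too short, which counts as a hit. The forecast of 1.90 Å for C2-O3 was 0.27 Å too short. The forming bonds finish at a C4-C9 distance of 1.54 Å at the product end of the path and a C2-O3 distance of 1.43 Å.

How far has each bond come? On the breaking side, C2-C9 has made 66% of its change in bond order at the transition state, and C4-O3 has made 84% of its change in bond order. On the forming side, C4-C9 has made 32% of its change in bond order, and C2-O3 has made 21% of its change in bond order. The blind forecast that C2-O3 would be further along than C4-C9 at the transition state is one that the numbers lean against: they put C4-C9 ahead, though not by enough on every measure for a firm call. Across all four, the four forming and breaking bonds have made 51% of their change in bond order on average at the transition state, and the saddle point is central. As for the sequence, along the path the bonds change in one stage, and along the path C2-O3 lags behind C4-O3.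

What motion crosses the saddle? The structure carries a single imaginary frequency of 881i cm-1. In that motion, C2-C9 makes up 32% of the stretching of the four forming and breaking bonds in the imaginary mode, and C4-O3 makes up 18% of the stretching of the four forming and breaking bonds in the imaginary mode.

Energies last. The level is B3LYP-D3(BJ)/def2-SVP in the gas phase and the energies are given in electronic energy, unless something else is named; a barrier is counted from the minimum at the reactant end of the path. The climb comes out as a 93.7 kcal/mol barrier in electronic energy above the minimum at the reactant end of the path at B3LYP-D3(BJ)/def2-SVP in the gas phase. The blind forecast of 58.0 kcal/mol for the barrier in electronic energy above the minimum at the reactant end of the path at B3LYP-D3(BJ)/def2-SVP in the gas phase was 35.7 kcal/mol too low. For where the step ends, the calculation has a reaction energy of 0.1 kcal/mol in electronic energy between the minima at the two ends of the path at B3LYP-D3(BJ)/def2-SVP in the gas phase.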